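Start with what sits on the reacting atoms, and read it from the drawing: `CC(C)O[CH2:2][CH2:6][S@@:5](C)=[O:4]>>CC(C)O[CH:2]=[CH2:6].C[S:5][OH:4]`. The step drawn here, read from left to right, is a sulfoxide syn elimination. What is the reactant? You have an isopropoxyethyl methyl sulfoxide. C2 carries the isopropoxy oxygen and H2; its neighbour C6 is bonded to S5. S5 is a stereocentre as drawn, with a methyl group and O4 on it. Which bonds change? H2 passes from C2 to O4: H2-C2 breaks and H2-O4 forms. C6-S5 breaks as well, S5-O4 drops to a single bond, and C2-C6 rises to a double bond. What do you get? Two molecules: isopropyl vinyl ether, its oxygen on C2, and methanesulfenic acid, with the former H2 on O4. One level serves throughout, B3LYP-D3(BJ)/def2-SVP, and the energies are electronic; every barrier is taken from the reactant at its lowest located minimum; every structure stays as optimised in the gas phase; a solvent model changes the energy alone. For this step the calculation gives a barrier of 27.3 kcal/mol in the gas phase and of 28.7 kcal/mol in a conductor-like polarizable continuum model of toluene: a change of +1.4 kcal/mol. Across the 106 steps counted in this class, the shift of the barrier has +1.1 kcal/mol as its median and +0.4 kcal/mol to +1.6 kcal/mol as the span of eight in ten; this step belongs to those counted and lies within that span. As for a further step of this class, its barrier in the gas phase plus 1.1 kcal/mol stands for the one in the conductor-like model of toluene, in most cases within 0.7 kcal/mol (so far does the span reach from its median); such a margin leaves the continuum model's own error aside; with 0.7 kcal/mol of margin on 1.1 kcal/mol, eight cases of ten share the sign of the shift, while its size runs from +0.4 kcal/mol to +1.6 kcal/mol. Carried out on this step, the rule gives 27.3 kcal/mol plus 1.1 kcal/mol, that is 28.4 kcal/mol; the barrier computed in the conductor-like model of toluene is 28.7 kcal/mol; the gap, 0.3 kcal/mol, lies inside the margin; had nothing been added, 1.4 kcal/mol would lie between the two.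

How often such an estimate holds was counted on some computed cases of the class; for further cases it may hold less often.

B3LYP-D3(BJ)/def2-SVP puts this step's gas-phase barrier too low: on the same geometries ωB97M-V/def2-TZVP gives 40.1 kcal/mol.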